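On seeing `c1ccc(C[N:6]=[N+:7]=[N-:4])cc1.FC(F)(F)[C:3]#[CH:8]>>FC(F)(F)[c:3]1[n:6](Cc2ccccc2)[n:7][n:4][cH:8]1`, the forecaster thought of an electronic match between the two molecules.

As drawn, from left to right, this step is a 1,3-dipolar cycloaddition of an azide to an alkyne. Partner A is `[N-:4]=[N+:7]=[N:6]Cc1ccccc1`, which bears N4, N6 and N7, and partner B is `[CH:8]#[C:3]C(F)(F)F`, which bears C3 and C8. In partner A the benzyl group sits on N6, N7 carries a formal positive charge and N4, at the free end of the nitrogen chain, carries a formal negative one. In partner B a triple bond joins C3 and C8; the trifluoromethyl group stands on C3 and a hydrogen stands on C8. Two bonds form, N6-C3 and N4-C8. The product ring runs C3, N6, N7, N4, C8 and back to C3. The trifluoromethyl group and the benzyl group end up on neighbouring ring atoms, and the hydrogen stays on C8.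

The forecaster reasoned that partner A would be the electron-rich side and partner B the electron-poor side. It reasoned that C8 should be the more electrophilic carbon because it stands remote from the trifluoromethyl group. The forecaster mistook N4 for the more nucleophilic end, which in an azide is the substituted nitrogen, here N6. On that mistaken premise, N4-C8 should be the shorter forming bond at the transition state. N6-C3 should be the longer one because it joins the benzyl-bearing nitrogen to the carbon next to the trifluoromethyl group. The withdrawing group should lower the intrinsic barrier compared with an unactivated alkyne. Three costs were still expected to enter the barrier in free energy: the bending of partner A, the lost entropy of two molecules and closed-shell repulsion. The forecaster judged the transition state to be central because the new bonds should still be long while the bending of partner A should already be under way.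

The calculation locates a saddle point with a single imaginary frequency of 407i cm-1. Its optimised structure has N6-C3 at 2.16 Å at the transition state. The forecast of 2.32 Å for N6-C3 came out 0.16 Å too long. For the other forming bond the structure has N4-C8 at 2.18 Å. The forecast of 2.15 Å for N4-C8 came out 0.03 Å too short, which counts as a hit. Where the path ends, the ring has N6-C3 at 1.36 Å at the product end of the path and N4-C8 at 1.36 Å. Motion across the saddle point involves both new bonds: of the stretching of the two forming bonds in the imaginary mode, N6-C3 makes up 35%, and of the stretching of the two forming bonds in the imaginary mode, N4-C8 makes up 65%.

How far have the bonds come at the saddle point? The charges are IAO charges and the bond orders are of Wiberg's kind, in the IAO basis, at B3LYP-D3(BJ)/def2-SVP. The structure there has N6-C3 with a bond order of 0.28 at the transition state and N4-C8 with a bond order of 0.30. Within the two partners it has N7-N4 with a bond order of 2.13 and C3-C8 with a bond order of 2.53. At the transition state, N6-C3 and N4-C8 are about equally far along. On average the two forming bonds stand at 22% of their change in bond order at the transition state. The blind forecast that the transition state would be central does not hold: the saddle point is early. Along the path the bonds change in one stage.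

Next comes the traffic of electrons between the two molecules. At the saddle point, partner A has given up 0.07 e of charge at the transition state, and partner B has taken up 0.07 e of charge at the transition state. For the separated molecules, the frontier orbitals give a further comparison: the gap from the HOMO of partner B to the LUMO of partner A at B3LYP-D3(BJ)/def2-SVP, 8.0 eV, is larger than the gap from the HOMO of partner A to the LUMO of partner B at B3LYP-D3(BJ)/def2-SVP, 6.6 eV.

What remains is the energy of the step. The setting, unless another is named: free energy (harmonic, 1 M), ωB97M-V/def2-TZVP//B3LYP-D3(BJ)/def2-SVP, the gas phase, with a barrier measured from the separated molecules. The cost of reshaping each molecule is the first part of that account. The electronic distortion energy of partner B at B3LYP-D3(BJ)/def2-SVP in the gas phase, 8.4 kcal/mol, is smaller than that of partner A, 16.9 kcal/mol. The 16.9 kcal/mol of electronic energy to distort partner A, the 8.4 kcal/mol of electronic energy to distort partner B and the electronic interaction energy of -17.5 kcal/mol between them add up to the barrier of 7.8 kcal/mol in electronic energy above the separated molecules at B3LYP-D3(BJ)/def2-SVP in the gas phase. For the step as a whole, the calculation has a -63.6 kcal/mol reaction energy in free energy (harmonic, 1 M) between the separate, relaxed molecules of the two sides at ωB97M-V/def2-TZVP//B3LYP-D3(BJ)/def2-SVP in the gas phase. As for the height of the barrier, keeping the structures of the saddle point and of the minima on both sides as B3LYP-D3(BJ)/def2-SVP gave them, the barrier in free energy (harmonic, 1 M) above the separated molecules in the gas phase is 18.8 kcal/mol at B3LYP-D3(BJ)/def2-SVP, 18.0 kcal/mol at B3LYP-D3(BJ)/6-31G(d), 24.4 kcal/mol at B3LYP-D3(BJ)/def2-TZVP, 28.0 kcal/mol at ωB97X-D/def2-TZVP and 25.4 kcal/mol at ωB97M-V/def2-TZVP. The blind forecast of 26.0 kcal/mol for the barrier in free energy (harmonic, 1 M) above the separated molecules at ωB97M-V/def2-TZVP//B3LYP-D3(BJ)/def2-SVP in the gas phase came out 0.6 kcal/mol too high, which counts as a hit.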